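The reacting ends of both molecules can be read off the drawing. In the three-atom unit `CC[C:9]#[N+:2][O-:6]`, C9 carries the ethyl group and is triply bonded to N2, which bears the formal positive charge, while the terminal O6 bears the formal negative charge. In the alkene `C/[CH:5]=[CH:7]/Br`, a double bond joins C5 and C7; C5 carries the methyl group and C7 carries bromine. Both alkene carbons become ring carbons, each keeping its hydrogen and its substituent. Each product holds a five-membered ring of C9, N2, O6, C5 and C7, with C9 double-bonded to N2.

The fork lies in the pairing of the ends. One path, drawn as `CC[C:9]#[N+:2][O-:6].C/[CH:5]=[CH:7]/Br>>CC[C:9]1=[N:2][O:6][C@H:5](C)[C@H:7]1Br`, forms C9-C7 and O6-C5, and the bromine-bearing C7 ends up bonded to C9: this is the bromo-bearing carbon at carbon path. The other, drawn as `CC[C:9]#[N+:2][O-:6].C/[CH:5]=[CH:7]/Br>>CC[C:9]1=[N:2][O:6][C@H:7](Br)[C@H:5]1C`, forms C9-C5 and O6-C7, and C7 ends up bonded to O6: this is the bromo-bearing carbon at oxygen path. In both, the double bond between C5 and C7 drops to a single bond.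

From the structures alone, the forecaster reasoned that bromine would polarise the double bond and would make C7 the natural home for O6. It thought that methyl would oppose this pull with a weaker one. It reasoned that methyl donation would make C5 a poor partner for O6, which is probably mistaken: such donation shifts π density towards C7 and tends to make C5 a better partner for the oxygen. The forecaster argued that C9 with its ethyl group should avoid bromine and should bond at the methyl-bearing C5. The forecaster expected that the bromo-bearing carbon at oxygen path would have the lower barrier. It guessed a figure for the gap as well.

Unless something else is named, barriers are counted from the separated molecules and given in electronic energy, in the gas phase, at ωB97M-V/def2-TZVP//B3LYP-D3(BJ)/def2-SVP. The blind forecast that the bromo-bearing carbon at oxygen path would have the lower barrier does not hold: the barrier in electronic energy above the separated molecules at ωB97M-V/def2-TZVP//B3LYP-D3(BJ)/def2-SVP in the gas phase on the bromo-bearing carbon at oxygen path, 15.8 kcal/mol, is higher than that on the bromo-bearing carbon at carbon path, 13.9 kcal/mol. On the size of the gap, the blind forecast of 1.5 kcal/mol for the gap by which the bromo-bearing carbon at oxygen path would lie below the other, both barriers taken in electronic energy above the separated molecules at ωB97M-V/def2-TZVP//B3LYP-D3(BJ)/def2-SVP in the gas phase, came out 3.4 kcal/mol too large.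

What do the two saddle points look like? In both transition states the reacting atoms form a ring of five atoms, made up of C9, N2, O6, C5 and C7. For how far each bond has come, bond orders are Wiberg bond orders in the IAO basis, at B3LYP-D3(BJ)/def2-SVP. The optimised structure of the one pairing shows 2.18 Å for C9-C7 and 2.29 Å for O6-C5 at the transition state of the bromo-bearing carbon at carbon path. There C9-C7 stands at 31% of its change in bond order, and O6-C5 stands at 25% of its change in bond order. Turning to the other pairing, the saddle point has 2.15 Å for C9-C5 and 2.36 Å for O6-C7 at the transition state of the bromo-bearing carbon at oxygen path. At this point C9-C5 stands at 34% of its change in bond order, and O6-C7 stands at 21% of its change in bond order. Along the path as a whole, the transition state is early in both paths.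

With both saddle points described, the two routes can be set against each other. The bromo-bearing carbon at carbon path is favoured over the bromo-bearing carbon at oxygen path, of the paths computed. In the calculation, the barrier in electronic energy above the separated molecules at ωB97M-V/def2-TZVP//B3LYP-D3(BJ)/def2-SVP in the gas phase of the bromo-bearing carbon at carbon path lies 1.9 kcal/mol below that of the bromo-bearing carbon at oxygen path. For the two products, the reaction energy in electronic energy between the separate, relaxed molecules of the two sides at ωB97M-V/def2-TZVP//B3LYP-D3(BJ)/def2-SVP in the gas phase on the bromo-bearing carbon at oxygen path, -51.6 kcal/mol, and that on the bromo-bearing carbon at carbon path, -50.7 kcal/mol, are about the same. With the energies taken at the geometry's own level, the barrier in electronic energy above the separated molecules at B3LYP-D3(BJ)/def2-SVP in the gas phase on the bromo-bearing carbon at oxygen path, 11.3 kcal/mol, is higher than that on the bromo-bearing carbon at carbon path, 9.4 kcal/mol.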